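The bonds to be made and broken can be read off the drawing, `c1ccc(/[N:7]=[CH:8]/[O:3][c:9]2ccccc2)cc1>>c1ccc([N:7]([CH:8]=[O:3])[c:9]2ccccc2)cc1`: C9-N7 has to be made and C9-O3 has to be broken. As drawn, from left to right, this step is a Chapman rearrangement.

I read the reactant, `[CH:8](=[N:7]\c1ccccc1)/[O:3][c:9]1ccccc1`, the way I read any substrate, starting with what hangs on each atom. It is an imidate of formic acid, and the whole of its reacting part is a chain of four atoms: C9, O3, C8 and N7. C8 is the central carbon. It carries one hydrogen, a double bond to N7 and a single bond to O3. N7 bears a phenyl ring, and this ring plays no part in the bond changes. O3 bears the second phenyl ring, attached through its ring carbon C9. Both rings are plain six-membered rings with no substituent on them, and the molecule has no other functional group.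

The job, then, is to move one phenyl ring from oxygen to nitrogen. C9 is the carbon that changes partner, and the ring it belongs to stays intact. Nothing enters and nothing leaves, so reactant and product are isomers. Two bonds in the chain change order in the same step: O3-C8 rises to a double bond, and C8-N7 drops to a single bond.

The product, `[O:3]=[CH:8][N:7](c1ccccc1)[c:9]1ccccc1`, is a formamide: N7 now bears both phenyl rings, and C8 holds its hydrogen and a carbonyl oxygen, O3.

On geometries from B3LYP-D3(BJ)/def2-SVP throughout: electronic energies in the gas phase, with barriers from the reactant at its lowest located minimum. The barrier of this step: 44.6 kcal/mol at B3LYP-D3(BJ)/def2-SVP; 42.8 kcal/mol at B3LYP-D3(BJ)/def2-TZVP; the move, -1.8 kcal/mol. In its class, 102 steps computed alike, the same change comes to -0.5 kcal/mol in the median and to between -1.8 kcal/mol and +0.1 kcal/mol in eight of ten: this step lies at the lower edge of that span. Between B3LYP-D3(BJ)/def2-SVP and B3LYP-D3(BJ)/def2-TZVP the class's median move is small, -0.5 kcal/mol: on a next step of this class computed alike it is the allowance that counts: 1.3 kcal/mol around the barrier at B3LYP-D3(BJ)/def2-SVP with the median added, as in eight of ten or more of these steps. Held against this step: the sum, 44.1 kcal/mol, lies 1.3 kcal/mol from the barrier at B3LYP-D3(BJ)/def2-TZVP, 42.8 kcal/mol: inside the allowance.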